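`[NH:3]=[NH:7].N#CC[C:4]#[CH:5]`

H3-C5 and H7-C4 form in this step, and H3-N3 and N7-H7 break, so that two hydrogen atoms leave the nitrogen pair of one molecule and arrive on the carbon pair of the other: `[NH:3]=[NH:7].N#CC[C:4]#[CH:5]>>N#CC[CH:4]=[CH2:5].[N:3]#[N:7]`. The molecule that gives up both hydrogens is diimide, `[NH:3]=[NH:7]`. It consists of two nitrogen atoms, N3 and N7, joined by a double bond, with H3 on N3 and H7 on N7, and it holds no other atom. The molecule that takes them up is `N#CC[C:4]#[CH:5]`, a chain of four carbon atoms that ends in a nitrogen atom. At one end of the chain stands the triple bond between C4 and C5, and at the other end stands the cyano group. C5 bears one hydrogen of its own. C4 bears a cyanomethyl group, which means that a methylene carbon is attached directly to C4 and the cyano group sits on that methylene carbon, one atom away from C4. No other group is attached to either reacting carbon.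

C5-C4, a triple bond in the starting molecule, is a double bond in the product, `N#CC[CH:4]=[CH2:5]`. In that product C5 is a methylene end, carrying its own hydrogen and the former H3. C4 carries the former H7 and the cyanomethyl group, whose methylene carbon and cyano group stand in the product as they stood in the starting molecule. The carbon-nitrogen triple bond is drawn on both sides of the equation, and the chain keeps its four carbon atoms. N3-N7, a double bond in diimide, is the triple bond of dinitrogen, `[N:3]#[N:7]`, the second product, which carries neither hydrogen.

43 reactions that we have computed ourselves make up a card of this reaction's class: each, as drawn, a diimide reduction of an alkyne, each with a path that joins its two ends; all of them pair diimide in its cis form with ethyne or another terminal alkyne. At ωB97M-V/def2-TZVP//B3LYP-D3(BJ)/def2-SVP in the gas phase, all energies are electronic; a barrier counts from the separated molecules. From 2.1 kcal/mol to 3.9 kcal/mol run the middle eight tenths of the card's barriers; the median of all is 3.4 kcal/mol. How far such an estimate carries, the members show: left out in turn and given the median of the others, they are missed by 0.6 kcal/mol on the mean; for 95% of them the estimate lies within two kcal/mol. For this reaction the estimate, the median of the other members, is 3.4 kcal/mol. The calculation gives a barrier of 3.4 kcal/mol. This barrier lies inside the span in which eight of ten of the card's barriers lie. The estimate came out exactly right, to the tenth; the card's mean error is 0.6 kcal/mol. At the saddle point, H3-C5 measures 1.67 Å to 1.75 Å in eight of ten of the card's reactions, 1.72 Å by the card's estimate and 1.78 Å in the calculation; H7-C4 measures 1.72 Å to 1.78 Å in eight of ten of the card's reactions, 1.75 Å by the card's estimate and 1.79 Å in the calculation; H3-N3 measures 1.11 Å to 1.13 Å in eight of ten of the card's reactions, 1.11 Å by the card's estimate and 1.10 Å in the calculation; N7-H7 measures 1.10 Å to 1.11 Å in eight of ten of the card's reactions, 1.11 Å by the card's estimate and 1.10 Å in the calculation. The saddle point is early, judged by how far the bond changes have come.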